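In `C[C:3](=[O:8])[N:1](C)[SiH2:9]c1ccc(Br)cc1>>C/[C:3]([O:8][SiH2:9]c1ccc(Br)cc1)=[N:1]\C`, Si9-O8 forms and Si9-N1 breaks. N1-C3 rises to a double bond and C3-O8 drops to a single bond. Si9 carries two hydrogens and a bromophenyl ring, and this silicon trades its nitrogen partner for an oxygen partner. N1 and C3 each keep their methyl group.

As drawn, from left to right, this step is a 1,3-shift of a silyl group from nitrogen to oxygen.

The structures leave two things open. How high is the saddle point between the two ends of the path, and how far does that figure differ from one level of theory to the next? The saddle point and the minima on both sides were optimised at B3LYP-D3(BJ)/def2-SVP in the gas phase, and each other level below is a single point on those structures. Unless the sentence names something else, read every energy as electronic energy at B3LYP-D3(BJ)/def2-SVP in the gas phase and every barrier as measured from the reactant at its lowest located minimum. Starting from the silyl group on N1, the step has a barrier that comes to 14.2 kcal/mol in electronic energy above the reactant at its lowest located minimum at B3LYP-D3(BJ)/def2-SVP in the gas phase. Between the two ends of the path lies a reaction energy of 5.6 kcal/mol in electronic energy between the reactant and the product, each at its lowest located minimum at B3LYP-D3(BJ)/def2-SVP in the gas phase.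

What becomes of these two numbers when the basis set alone changes? On the same structures, the step now has a barrier that comes to 13.1 kcal/mol in electronic energy above the reactant at its lowest located minimum at B3LYP-D3(BJ)/6-31G(d)//B3LYP-D3(BJ)/def2-SVP in the gas phase. With it comes a reaction energy of 4.4 kcal/mol in electronic energy between the reactant and the product, each at its lowest located minimum at B3LYP-D3(BJ)/6-31G(d)//B3LYP-D3(BJ)/def2-SVP in the gas phase. Going from B3LYP-D3(BJ)/def2-SVP to B3LYP-D3(BJ)/6-31G(d)//B3LYP-D3(BJ)/def2-SVP, in electronic energy in the gas phase, lowers the barrier, counted from the reactant at its lowest located minimum, by 1.1 kcal/mol.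

And with another functional on the basis set of the optimisation? Here the step has a barrier that comes to 12.5 kcal/mol in electronic energy above the reactant at its lowest located minimum at PBE0-D3(BJ)/def2-SVP//B3LYP-D3(BJ)/def2-SVP in the gas phase. Beside it stands a reaction energy of 6.6 kcal/mol in electronic energy between the reactant and the product, each at its lowest located minimum at PBE0-D3(BJ)/def2-SVP//B3LYP-D3(BJ)/def2-SVP in the gas phase. Going from B3LYP-D3(BJ)/def2-SVP to PBE0-D3(BJ)/def2-SVP//B3LYP-D3(BJ)/def2-SVP, in electronic energy in the gas phase, lowers the barrier, counted from the reactant at its lowest located minimum, by 1.7 kcal/mol.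

Two levels remain, and each differs from the level of the optimisation in both functional and basis set. What does the one built on the Minnesota functional give? The step has a barrier that comes to 13.0 kcal/mol in electronic energy above the reactant at its lowest located minimum at M06-2X/def2-TZVP//B3LYP-D3(BJ)/def2-SVP in the gas phase. Beside it stands a reaction energy of 2.9 kcal/mol in electronic energy between the reactant and the product, each at its lowest located minimum at M06-2X/def2-TZVP//B3LYP-D3(BJ)/def2-SVP in the gas phase. Going from B3LYP-D3(BJ)/def2-SVP to M06-2X/def2-TZVP//B3LYP-D3(BJ)/def2-SVP, in electronic energy in the gas phase, lowers the barrier, counted from the reactant at its lowest located minimum, by 1.2 kcal/mol.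

What remains to read at the last level? The step has a barrier that comes to 13.1 kcal/mol in electronic energy above the reactant at its lowest located minimum at ωB97X-D/def2-TZVP//B3LYP-D3(BJ)/def2-SVP in the gas phase. With it comes a reaction energy of 5.0 kcal/mol in electronic energy between the reactant and the product, each at its lowest located minimum at ωB97X-D/def2-TZVP//B3LYP-D3(BJ)/def2-SVP in the gas phase. Going from B3LYP-D3(BJ)/def2-SVP to ωB97X-D/def2-TZVP//B3LYP-D3(BJ)/def2-SVP, in electronic energy in the gas phase, lowers the barrier, counted from the reactant at its lowest located minimum, by 1.1 kcal/mol.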